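Exam question: in the step `CS[C:1](=[S:2])[O:7][c:6]1cccc(C(F)(F)F)c1>>CS[C:1]([S:2][c:6]1cccc(C(F)(F)F)c1)=[O:7]`, how far have the bonds at the ring carbon C6 come at the saddle point, and how high must the energy climb to reach it?

The step drawn here, read from left to right, is a 1,3 shift of an aryl group from oxygen to sulfur in O-aryl thiono compounds. In the reactant, C1 carries the methylthio group, a double bond to S2 and a single bond to O7, and O7 is joined to the ring carbon C6. The trifluoromethyl group stands meta to C6 on the ring. Comparing the two sides of the drawing, C6-S2 forms and C6-O7 breaks. In the same step, C1-S2 drops to a single bond and O7-C1 rises to a double bond.

What separates the ring carbon from its two heteroatoms at the saddle point? The optimised transition state has 2.30 Å for C6-S2 and 1.85 Å for C6-O7 at the transition state. For comparison, the path has C6-O7 measuring 1.39 Å at the reactant end of the path and C6-S2 measuring 1.78 Å at the product end of the path.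

How far has each bond come? Charges are IAO charges and bond orders are Wiberg bond orders in the IAO basis, at B3LYP-D3(BJ)/def2-SVP. The ring carbon holds a C6-S2 bond order of 0.53 at the transition state and a C6-O7 bond order of 0.43. At C1, the same structure shows an O7-C1 bond order of 1.42 and a C1-S2 bond order of 1.32. In terms of progress, C6-S2 stands at 52% of its change in bond order, and C6-O7 stands at 54% of its change in bond order. C6-O7 and C6-S2 are about equally far along at the transition state. The two forming and breaking bonds have made 53% of their change in bond order on average at the transition state.

Where does this structure lie between reactant and product? The saddle point is central, and along the path the bonds change in one stage.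

How does charge shift between the two heteroatoms as the ring moves? O7 carries -0.29 e on O7 at the reactant end of the path and then -0.37 e on O7 at the transition state. S2 carries -0.14 e on S2 at the reactant end of the path and then -0.03 e on S2 at the transition state.

What remains is the height of the step and the place where it ends. Energies are given in electronic energy at B3LYP-D3(BJ)/def2-TZVP//B3LYP-D3(BJ)/def2-SVP in the gas phase and a barrier is counted from the reactant at its lowest located minimum, unless something else is named. The calculation gives a 37.3 kcal/mol barrier above the reactant at its lowest located minimum, in electronic energy at B3LYP-D3(BJ)/def2-TZVP//B3LYP-D3(BJ)/def2-SVP in the gas phase. The step ends with a -15.7 kcal/mol reaction energy between the reactant and the product, each at its lowest located minimum, in electronic energy at B3LYP-D3(BJ)/def2-TZVP//B3LYP-D3(BJ)/def2-SVP in the gas phase.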